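`CNC[C:8](C)=[O:5].C[CH3:3]`

A methyl group and a methylaminomethyl arm sit on the carbonyl carbon C8 in this drawing: `CNC[C:8](C)=[O:5].C[CH3:3]>>CNC[C:8](C)([OH:5])[CH2:3]C`. Steps of two public data sets, computed anew, with the same pattern of forming, breaking and order-changing bonds between the same elements make up its class.

The left-hand molecule, `CNC[C:8](C)=[O:5]`, is a ketone with an amine in its side chain. C8 is double-bonded to the oxygen O5, which carries nothing else. The arm reaches C8 through a methylene group, and the nitrogen on that methylene carries one hydrogen and one methyl group. That makes it a secondary amine, standing one carbon away from the reacting carbon. The nitrogen and its hydrogen keep all their bonds in this step. The other molecule, `C[CH3:3]`, is ethane: two carbons, six hydrogens, and nothing else on either carbon. Its reacting carbon is C3, which holds the other carbon of the ethane as a methyl group, two hydrogens that stay in place, and the hydrogen H3.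

H3 passes from C3 to O5, and C3 attaches to C8. Four bonds change in this one step. The C3-H3 bond breaks. A new C8-C3 bond forms, and a new O5-H3 bond forms. The C8-O5 bond drops to a single bond. At the saddle point the reacting atoms C8, O5, H3 and C3 form a ring of four atoms. The product, `C[CH2:3][C:8](C)([OH:5])CNC`, is a tertiary alcohol: C8 now bears an ethyl group through C3 and a hydroxyl group through O5, beside its methyl group and the methylaminomethyl arm.

Barriers from the separated molecules, in electronic energy, in the gas phase, on geometries optimised at B3LYP-D3(BJ)/def2-SVP. At B3LYP/def2-SVP this step's barrier is 83.1 kcal/mol, at B3LYP-D3(BJ)/def2-SVP 76.5 kcal/mol: a move by -6.6 kcal/mol. Over 89 steps of the class, computed alike, that change has a median of -4.8 kcal/mol; its middle eight tenths run from -6.6 kcal/mol to -3.8 kcal/mol: this step lies at the lower edge of that span. What to allow for on a next step of this class computed alike: 1.8 kcal/mol around the barrier at B3LYP/def2-SVP with the class's median added, as in eight of ten or more of these steps. On this step itself 83.1 kcal/mol with the median added gives 78.3 kcal/mol, 1.8 kcal/mol from the 76.5 kcal/mol at B3LYP-D3(BJ)/def2-SVP: within that allowance; with nothing added the two barriers lie 6.6 kcal/mol apart; this step is itself among the 89 steps counted.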